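`O=[C:2]=[CH:3]Cl.FC[CH:6]=[O:9]>>O=[C:2]1[C@@H:3](Cl)[C@H:6](CF)[O:9]1`

`O=[C:2]=[CH:3]Cl.COC(=O)OC[CH:6]=[O:9]>>COC(=O)OC[C@H:6]1[C@H:3](Cl)[C:2](=O)[O:9]1`

As drawn, from left to right, either reaction is a [2+2] cycloaddition of a ketene with a carbonyl compound to a beta-lactone.

The ketene is the same in the fluoro member and the methoxycarbonyloxy member: chloroketene. Its central carbon, C2, is double-bonded to an oxygen and to C3, and C3 carries one chlorine and one hydrogen. The reacting end of the aldehyde is the same as well: C6 is double-bonded to O9, carries one hydrogen, and is joined to a methylene carbon. As drawn, two bonds form in each reaction, C3-C6 and C2-O9. C3-C2 drops to a single bond, and C6-O9 drops to a single bond. No atom leaves either reaction. The one change is the group on the methylene carbon: a fluorine atom in the fluoro member, and a methoxycarbonyloxy group, attached through an oxygen, in the methoxycarbonyloxy member. This group is on none of the reacting atoms. Its methylene carbon stands next to C6, which gains a bond, and the group is one atom further off. Each product is a four-membered ring of three carbons and one oxygen. The outer oxygen stays double-bonded to C2, the chlorine stays on C3, and the methylene carbon with its group stays on C6.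

Every barrier below is computed at B3LYP-D3(BJ)/def2-SVP in the gas phase; a barrier means, for both members, the height above the separated molecules; gaps of 1.0 kcal/mol or less are left uncalled; one set of geometries, from B3LYP-D3(BJ)/def2-SVP, serves both kinds of energy, and the harmonic frequencies come from there too; a zero-point-corrected energy holds the electronic energy and the zero-point energy of the harmonic vibrations.

In electronic energy the calculation gives 13.5 kcal/mol for the fluoro member and 11.8 kcal/mol for the methoxycarbonyloxy member, a gap of 1.7 kcal/mol with the methoxycarbonyloxy member as the lower.

For the fluoro member the barrier in the zero-point-corrected energy is 15.3 kcal/mol, for the methoxycarbonyloxy member it is 13.5 kcal/mol: the two lie 1.8 kcal/mol apart, and the methoxycarbonyloxy member has the lower barrier.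

Between electronic energy and the zero-point-corrected energy the two barriers move by +1.8 kcal/mol (the fluoro member) and +1.7 kcal/mol (the methoxycarbonyloxy member); taken as the methoxycarbonyloxy member's barrier less the fluoro member's, the gap is -1.7 kcal/mol in electronic energy and -1.8 kcal/mol in the zero-point-corrected energy, a move of 0.1 kcal/mol.

With 461 pairs of 357 reactions of this class counted, the sizes of the moves have these medians: 1.6 kcal/mol for a barrier, 0.1 kcal/mol for a gap; for eight of ten gaps the move is 0.3 kcal/mol or less; 338 of the pairs have a gap that is called in electronic energy: in the zero-point-corrected energy the order is kept in 333 of these, turned round in none and too close to call in 5; this pair is one of those counted.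

Turning to a further pair of the class, the estimate of the gap in the zero-point-corrected energy is the gap in electronic energy, to within 0.3 kcal/mol in eight cases of ten; a single barrier is another matter: its median move, 1.6 kcal/mol, is at least twice the gap's, 0.1 kcal/mol; these numbers leave aside how near the harmonic treatment comes to the truth.

Worked on this pair: a move of 0.1 kcal/mol, within the 0.3 kcal/mol that eight of ten keep; the methoxycarbonyloxy member has the lower barrier in electronic energy and in the zero-point-corrected energy alike: the order holds.

How often such an estimate holds was counted on some computed cases of the class; for further cases it may hold less often.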